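Which bonds have to be made, and which have to be broken, atom label by atom label, in `COC(=O)[C:4](Cl)=[CH2:10].C[C:5](=[O:2])[O:7][OH:9]>>COC(=O)[C@:4]1(Cl)[CH2:10][O:9]1.C[C:5]([OH:2])=[O:7]`? The step drawn here, read from left to right, is an epoxidation of an alkene by a peracid (the Prilezhaev reaction). You make three bonds: C10-O9 forms, C4-O9 forms and H9-O2 forms. You break two: O9-H9 breaks and O9-O7 breaks. Three other bonds neither form nor break, yet they change as drawn. C10-C4 drops to a single bond. C5-O2 drops to a single bond. O7-C5 rises to a double bond.

What are you looking at on the left? `[CH2:10]=[C:4](Cl)C(=O)OC` is the alkene, with its double bond between C4 and C10. C10 is a methylene end with two hydrogens. C4 bears a chlorine atom and the methyl ester group, so both substituents stand on the same alkene carbon. And the partner? `C[C:5](=[O:2])[O:7][OH:9]` is the peracid, a chain that runs from its methyl group through C5, O7 and O9 to H9. C5 bears the methyl group, a double bond to O2 and a single bond to O7.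

Where do the two transferred atoms go? O9 is the oxygen handed over from the peracid to the alkene, and H9 moves within the peracid, from O9 to O2.

What is new on the right? `COC(=O)[C@:4]1(Cl)[CH2:10][O:9]1` has a three-membered ring made of C4, C10 and O9, and C4 now bears four different substituents: O9, C10, the chlorine atom and the ester group. `C[C:5](=[O:7])[OH:2]` is the carboxylic acid, with the former H9 on O2 and with O7 as its carbonyl oxygen.

Counted from the separated molecules: electronic energies, gas phase, geometries from B3LYP-D3(BJ)/def2-SVP throughout. At M06-2X/def2-TZVP this step's barrier is 32.2 kcal/mol, at ωB97M-V/def2-TZVP 29.4 kcal/mol: a move by -2.8 kcal/mol. That move has a median of -3.9 kcal/mol in its class (149 steps computed alike) and runs from -4.4 kcal/mol to -3.1 kcal/mol in eight of ten: this step lies over the upper end of that span. Add the class's median to a barrier at M06-2X/def2-TZVP: in eight of ten or more of these steps the sum lay within 0.8 kcal/mol of the barrier at ωB97M-V/def2-TZVP; on a next step of the class allow for as much. For this step the sum did not come within the allowance: 28.3 kcal/mol, 1.1 kcal/mol from its barrier at ωB97M-V/def2-TZVP.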